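What sits on the reacting atoms can be read off before anything else: `CS[c:8]1o[cH:2][cH:7][cH:5]1.COC(=O)C[CH:3]=[O:9]>>COC(=O)C[C@@H:3]1[C@@:8]2(SC)O[C@H:2]([CH:7]=[CH:5]2)[O:9]1`. C8 carries the methylthio group and is joined to the ring oxygen and to C5, while C2, also joined to that oxygen, carries a hydrogen and is joined to C7. C3 is the aldehyde carbon, double-bonded to O9, and its methylene neighbour leads to the methyl ester. As drawn, from left to right, this step is a hetero-Diels-Alder reaction of a diene with a heterodienophile. Two bonds form, C8-C3 and C2-O9. C3-O9 drops to a single bond, and C5-C7 rises to a double bond.

What should such a step cost? The forecaster reasoned that the furan ring would have to surrender its stabilisation. It reasoned that the sulfur group on C8 should raise the ring's reactivity toward the aldehyde carbon. That should put the barrier below that of a furan with no such group. And how far should the step run? The forecaster expected the lost ring stabilisation nearly to cancel the gain from converting two pi bonds into two sigma bonds, and it reasoned that dispersion in the compact product would tip the balance slightly negative.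

A figure needs a yardstick before it can be trusted: unless something else is named, an energy here is an electronic energy at ωB97M-V/def2-TZVP on geometries from B3LYP-D3(BJ)/def2-SVP in the gas phase and a barrier is counted from the separated molecules. How high, then, is the saddle point? The calculation finds a barrier of 19.9 kcal/mol in electronic energy above the separated molecules at ωB97M-V/def2-TZVP//B3LYP-D3(BJ)/def2-SVP in the gas phase. The blind forecast of 24.0 kcal/mol for the barrier in electronic energy above the separated molecules at ωB97M-V/def2-TZVP//B3LYP-D3(BJ)/def2-SVP in the gas phase lies 4.1 kcal/mol over the calculated value.

Can a bare electronic energy stand for what the molecules have to pay? The first check is the zero-point term, which yields a barrier of 22.0 kcal/mol in electronic energy with zero-point energy above the separated molecules at ωB97M-V/def2-TZVP//B3LYP-D3(BJ)/def2-SVP in the gas phase. Does heat content change the answer? Enthalpy gives a barrier of 20.9 kcal/mol in enthalpy above the separated molecules at ωB97M-V/def2-TZVP//B3LYP-D3(BJ)/def2-SVP in the gas phase. The free energy of activation is the free-energy difference between the saddle point and the separated molecules at a stated temperature and standard state, the quantity on which a rate constant depends. What does it come to here? The harmonic treatment returns a barrier of 37.5 kcal/mol in free energy (harmonic, 1 atm) above the separated molecules at ωB97M-V/def2-TZVP//B3LYP-D3(BJ)/def2-SVP in the gas phase. How much hangs on the low modes? Treated after Grimme, they give a barrier of 37.2 kcal/mol in free energy (low modes after Grimme, 1 atm) above the separated molecules at ωB97M-V/def2-TZVP//B3LYP-D3(BJ)/def2-SVP in the gas phase. And how much hangs on the standard state? Switching it yields a barrier of 35.6 kcal/mol in free energy (harmonic, 1 M) above the separated molecules at ωB97M-V/def2-TZVP//B3LYP-D3(BJ)/def2-SVP in the gas phase. The same switch with the low modes after Grimme yields a barrier of 35.3 kcal/mol in free energy (low modes after Grimme, 1 M) above the separated molecules at ωB97M-V/def2-TZVP//B3LYP-D3(BJ)/def2-SVP in the gas phase.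

Where does the step lead? The two sides show a reaction energy that comes to -2.4 kcal/mol in electronic energy between the separate, relaxed molecules of the two sides at ωB97M-V/def2-TZVP//B3LYP-D3(BJ)/def2-SVP in the gas phase. The blind forecast of -4.0 kcal/mol for the reaction energy in electronic energy between the separate, relaxed molecules of the two sides at ωB97M-V/def2-TZVP//B3LYP-D3(BJ)/def2-SVP in the gas phase lies 1.6 kcal/mol under the calculated value and counts as a hit. The path's end points show a reaction energy that comes to 6.1 kcal/mol in electronic energy between the minima at the two ends of the path at ωB97M-V/def2-TZVP//B3LYP-D3(BJ)/def2-SVP in the gas phase. The same end points also show a reaction energy that comes to 13.1 kcal/mol in electronic energy between the minima at the two ends of the path at B3LYP-D3(BJ)/def2-SVP in the gas phase.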